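Start with what the forecaster could see, and what not. It had the two drawn structures, the list of bonds that change, the method and the medium. It had no energy, no length and no bond order from the calculation. You are in the same position for a moment, so look at the reactant `C=COC/C=C/c1cccnc1` with me.

What must happen on the way to `C=C[C@@H](CC=O)c1cccnc1`? Read it off the labelled reaction `c1cncc(/[CH:5]=[CH:8]/[CH2:2][O:4][CH:7]=[CH2:1])c1>>c1cncc([C@H:5]([CH2:1][CH:7]=[O:4])[CH:8]=[CH2:2])c1`. C1 is the methylene end of the vinyl group on oxygen, and C5 is the alkene carbon that bears the pyridyl ring. C1-C5 forms. O4-C2 breaks. C7-O4 rises to a double bond, and so the aldehyde appears. C2-C8 rises to a double bond, C1-C7 drops to a single bond, and C8-C5 drops to a single bond. The reacting atoms C1, C7, O4, C2, C8 and C5 form a ring of six atoms at the saddle point, in a chair.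

How did the forecast run from there? The forecaster reasoned that the carbon-oxygen bond would be further along in breaking than the new carbon-carbon bond in forming. It reasoned that the ring on C5 should give the saddle point slightly more dissociative character, so that the forming bond would be somewhat longer than is usual for this kind of shift. The forecaster thought that the pyridyl ring would do little to help the step. It expected that the loss of conjugation between the ring and the alkene might raise the barrier a bit. The forecaster judged that the step should release energy, and it concluded that the transition state would be central.

Now the geometry. Where does the forming bond stand at the saddle point? The optimised structure has C1-C5 at 2.38 Å at the transition state, against C1-C5 at 1.54 Å at the product end of the path. On that distance, the blind forecast of 2.28 Å for C1-C5 at the transition state was 0.10 Å too short, which counts as a hit. And the breaking bond? It starts with O4-C2 at 1.42 Å at the reactant end of the path and reaches O4-C2 at 1.99 Å at the transition state. The forecast of 1.92 Å for O4-C2 was 0.07 Å too short, which counts as a hit.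

How far have the two bonds come in electronic terms? You need a convention here: the bond orders are of Wiberg's kind, in the IAO basis and the charges are IAO charges, at B3LYP-D3(BJ)/def2-SVP. In the calculation, C1-C5 has covered 30% of the way to its product bond order at the transition state, and O4-C2 has covered 60% of the way to its product bond order. Averaged, the two forming and breaking bonds have made 45% of their change in bond order on average. As to where the saddle point lies on the path, the blind forecast that the transition state would be central holds: the saddle point is central.

That leaves the energies, and again a convention comes before them: the level is ωB97M-V/def2-TZVP//B3LYP-D3(BJ)/def2-SVP in the gas phase and the energies are given in electronic energy, unless something else is named; a barrier is counted from the minimum at the reactant end of the path. Between the two minima the calculation finds a reaction energy in electronic energy between the minima at the two ends of the path at ωB97M-V/def2-TZVP//B3LYP-D3(BJ)/def2-SVP in the gas phase that comes to -14.5 kcal/mol. How high is the climb? For this step it comes out as a barrier of 31.8 kcal/mol in electronic energy above the minimum at the reactant end of the path at ωB97M-V/def2-TZVP//B3LYP-D3(BJ)/def2-SVP in the gas phase. Turning to that height: the blind forecast of 30.5 kcal/mol for the barrier in electronic energy above the minimum at the reactant end of the path at ωB97M-V/def2-TZVP//B3LYP-D3(BJ)/def2-SVP in the gas phase was 1.3 kcal/mol too low, which counts as a hit.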